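The reactant `CO[C:7]([O:5][CH2:6][C:8](NC(C)=O)=[CH2:3])=[CH2:1]` carries its substituents on the inner atoms of the reacting chain. C7 bears the methoxy group, is bonded to O5 and is joined by a double bond to the methylene end C1. C8 bears the acetamido group, attached through its nitrogen, is bonded to C6 and is joined by a double bond to the methylene end C3. C6 is a methylene that links C8 to O5. No substituent stands on C1, C3 or C6.

The change is written `CO[C:7]([O:5][CH2:6][C:8](NC(C)=O)=[CH2:3])=[CH2:1]>>CO[C:7](=[O:5])[CH2:1][CH2:3][C:8](NC(C)=O)=[CH2:6]`. C1-C3 forms and O5-C6 breaks. C7-O5 rises to a double bond and C6-C8 rises to a double bond; C1-C7 drops to a single bond and C8-C3 drops to a single bond. The product is `[CH2:6]=[C:8]([CH2:3][CH2:1][C:7](=[O:5])OC)NC(C)=O`, an ester at C7 with its remaining carbon-carbon double bond now between C6 and C8.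

The fork lies in no bond at all. Both paths make and break exactly these bonds, and the reacting atoms C1, C7, O5, C6, C8 and C3 form a ring of six atoms at the transition state of each. What separates them is the name of that ring's shape: the chair path and the boat path.

From the structures alone, the forecaster reasoned that the methoxy and acetamido groups would act alike in chair and boat. It reasoned that both groups would point outward from the ring in either shape. The forecaster argued that the unsubstituted ends would leave no group for a boat to relieve. No ring would lock the chain into a boat either. A chair should keep the two allylic halves staggered, and a boat should eclipse them. The forecaster also argued, mistakenly, that a boat should push flagpole hydrogens on C1 and C6 toward each other; the boat's flagpole positions are at C7 and C8, which bear no hydrogens. The forecaster expected that the chair path would have the lower barrier. It expected that the gap would be of the size typical of a plain acyclic system of this type.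

Unless something else is named, an energy here is an electronic energy at ωB97M-V/def2-TZVP on geometries from B3LYP-D3(BJ)/def2-SVP in the gas phase, and a barrier is counted from the reactant at its lowest located minimum. On the order of the two barriers, the blind forecast that the chair path would have the lower barrier holds: the barrier in electronic energy above the reactant at its lowest located minimum at ωB97M-V/def2-TZVP//B3LYP-D3(BJ)/def2-SVP in the gas phase on the boat path, 29.9 kcal/mol, is higher than that on the chair path, 27.0 kcal/mol. The blind forecast of 4.0 kcal/mol for the gap by which the chair path would lie below the other, both barriers taken in electronic energy above the reactant at its lowest located minimum at ωB97M-V/def2-TZVP//B3LYP-D3(BJ)/def2-SVP in the gas phase, came out 1.1 kcal/mol too large, which counts as a hit.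

Set directly side by side, the barrier in electronic energy above the reactant at its lowest located minimum at ωB97M-V/def2-TZVP//B3LYP-D3(BJ)/def2-SVP in the gas phase of the boat path lies 2.9 kcal/mol above that of the chair path, and the chair path is favoured over the boat path, of the paths computed. Both paths end at `C=C(CCC(=O)OC)NC(C)=O`, and the reaction energy in electronic energy between the separate, relaxed molecules of the two sides at ωB97M-V/def2-TZVP//B3LYP-D3(BJ)/def2-SVP in the gas phase on the chair path, -39.5 kcal/mol, and that on the boat path, -39.5 kcal/mol, are about the same.

How do the two saddle points compare in structure? Charges are IAO charges and bond orders are Wiberg bond orders in the IAO basis, at B3LYP-D3(BJ)/def2-SVP. The two paths are about the same in the share of its change in bond order that C1-C3 has made, the share of its change in bond order that O5-C6 has made, the charge on O5, the charge on C6 and the charge on C3, all at the transition state. Within each path the breaking bond and the forming bond can be set against one another. At the chair transition state, O5-C6 is further along than C1-C3, and at the boat transition state, O5-C6 is further along than C1-C3. As to position along the path, the transition state is early in both paths.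

Between the two paths a contrast appears at C1, the methylene end joined to C3 in the product: the charge on C1 at the chair transition state, -0.35 e, is more positive than that at the boat transition state, -0.38 e. The optimised geometries carry barriers of their own: the barrier in electronic energy above the reactant at its lowest located minimum at B3LYP-D3(BJ)/def2-SVP in the gas phase on the chair path, 22.7 kcal/mol, and that on the boat path, 23.6 kcal/mol, are about the same.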